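What changes in this methoxy-bearing four-membered ring when it opens, and how high is the barrier?

Start with the groups in the reaction as drawn, `CO[C@@H:5]1[C:2](=O)[CH:7]=[C:9]1C1CC1>>CO/[CH:5]=[C:9](/C1CC1)[CH:7]=[C:2]=O`. C5 bears a methoxy group and a hydrogen, and it is a stereocentre. Its neighbour C2 is the carbonyl carbon. C7 bears a hydrogen, and C9 bears a cyclopropyl group. As drawn, from left to right, this step is an electrocyclic ring opening of a cyclobutenone to a vinylketene.

The reactant is a ketone with a four-membered ring. Follow that ring round: C5 is bonded to C2, C2 to C7, C7 to C9 by the ring's double bond, and C9 back to C5. The carbon with the methoxy group is therefore bonded directly to the carbonyl carbon.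

The bond that breaks is C2-C5, and the ring is then gone: the product `CO/[CH:5]=[C:9](\[CH:7]=[C:2]=O)C1CC1` is an open chain. C2-C7 rises to a double bond, and C2 now carries two double bonds, one to C7 and one to its oxygen. That is the ketene end of the product. C9-C5 rises to a double bond, and C7-C9 drops to a single bond. C5 now bears the methoxy group and its hydrogen at one end of a new alkene, and the stereocentre drawn there is gone. C9 keeps its cyclopropyl group. As drawn, the methoxy group stands cis to C7 across the new alkene and trans to the cyclopropyl group. The methoxy and cyclopropyl groups themselves stay intact.

Counted from the reactant at its lowest located minimum: electronic energies, gas phase, geometries from B3LYP-D3(BJ)/def2-SVP throughout. +0.7 kcal/mol: by so much this step's barrier moves from M06-2X/def2-TZVP, 36.3 kcal/mol, to ωB97M-V/def2-TZVP, 37.0 kcal/mol. Of its class 578 steps are computed alike: for them that move has a median of +0.8 kcal/mol, and eight of ten lie between +0.4 kcal/mol and +1.2 kcal/mol: this step lies inside that span. In eight of ten or more of these steps the class's median, added to the barrier at M06-2X/def2-TZVP, gave the barrier at ωB97M-V/def2-TZVP to within 0.4 kcal/mol: on a next step of the class computed alike allow for that much. This step's own sum, 37.1 kcal/mol, misses its barrier at ωB97M-V/def2-TZVP by 0.1 kcal/mol: within the allowance.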